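`Brc1ccc([CH2:7][OH:5])cc1.C[C:2](C(F)(F)F)=[O:4]`

I start with the two carbons that must react. C7 carries the para-bromophenyl ring, O5 and H7, and H5 sits on O5. C2 carries a methyl group and a trifluoromethyl group, and it is double-bonded to O4.

The step as drawn is `Brc1ccc([CH2:7][OH:5])cc1.C[C:2](C(F)(F)F)=[O:4]>>Brc1ccc([CH:7]=[O:5])cc1.C[C@@H:2](C(F)(F)F)[OH:4]`.

The step drawn here, read from left to right, is an uncatalysed transfer of two hydrogens from an alcohol to a carbonyl group.

I read off the changes. H7-C7 breaks and H7-C2 forms. O5-H5 breaks and H5-O4 forms. C2-O4 drops to a single bond, and C7-O5 rises to a double bond.

How high should the climb be? The forecaster reasoned that moving a hydride and a proton in one event would be costly. The forecaster thought that two strong bonds would be breaking while the new ones were only partly formed. It expected the trifluoromethyl group to make C2 unusually electrophilic and to lower that cost somewhat.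

What about the balance? The forecaster reasoned that oxidising the alcohol would cost about what reducing an ordinary ketone would return. The trifluoromethyl group should make this reduction distinctly more favourable. The net transfer should be downhill.

Time for numbers. The level is ωB97M-V/def2-TZVP//B3LYP-D3(BJ)/def2-SVP in the gas phase and the energies are given in electronic energy, unless something else is named; a barrier is counted from the separated molecules. The climb comes out as a barrier in electronic energy above the separated molecules at ωB97M-V/def2-TZVP//B3LYP-D3(BJ)/def2-SVP in the gas phase that comes to 24.7 kcal/mol. The blind forecast of 38.0 kcal/mol for the barrier in electronic energy above the separated molecules at ωB97M-V/def2-TZVP//B3LYP-D3(BJ)/def2-SVP in the gas phase was 13.3 kcal/mol too high.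

Now I change only the kind of energy. Zero-point energy brings a barrier in electronic energy with zero-point energy above the separated molecules at ωB97M-V/def2-TZVP//B3LYP-D3(BJ)/def2-SVP in the gas phase that comes to 21.8 kcal/mol. The enthalpy of activation is the difference in enthalpy between the saddle point and the separated molecules. I write down a barrier in enthalpy above the separated molecules at ωB97M-V/def2-TZVP//B3LYP-D3(BJ)/def2-SVP in the gas phase that comes to 21.1 kcal/mol. For free energy I get a barrier in free energy (harmonic, 1 atm) above the separated molecules at ωB97M-V/def2-TZVP//B3LYP-D3(BJ)/def2-SVP in the gas phase that comes to 35.2 kcal/mol. Treating the low modes after Grimme gives a barrier in free energy (low modes after Grimme, 1 atm) above the separated molecules at ωB97M-V/def2-TZVP//B3LYP-D3(BJ)/def2-SVP in the gas phase that comes to 36.3 kcal/mol. The standard state comes next, and I note a barrier in free energy (harmonic, 1 M) above the separated molecules at ωB97M-V/def2-TZVP//B3LYP-D3(BJ)/def2-SVP in the gas phase that comes to 33.3 kcal/mol. With both changes in place I note a barrier in free energy (low modes after Grimme, 1 M) above the separated molecules at ωB97M-V/def2-TZVP//B3LYP-D3(BJ)/def2-SVP in the gas phase that comes to 34.4 kcal/mol.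

Now I hold the geometries and change the level. Keeping the structures of the saddle point and of the minima on both sides as B3LYP-D3(BJ)/def2-SVP gave them, the barrier in electronic energy above the separated molecules in the gas phase is 14.3 kcal/mol at B3LYP-D3(BJ)/def2-SVP, 23.7 kcal/mol at B3LYP/6-31G(d), 20.2 kcal/mol at B3LYP-D3(BJ)/def2-TZVP and 24.7 kcal/mol at ωB97M-V/def2-TZVP. I write two comparisons down separately. Set against B3LYP-D3(BJ)/def2-SVP, B3LYP/6-31G(d)//B3LYP-D3(BJ)/def2-SVP raises the barrier, counted from the separated molecules, by 9.4 kcal/mol, both in electronic energy in the gas phase. Set against B3LYP-D3(BJ)/def2-SVP, B3LYP-D3(BJ)/def2-TZVP//B3LYP-D3(BJ)/def2-SVP raises the barrier, counted from the separated molecules, by 5.9 kcal/mol, both in electronic energy in the gas phase.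

Last, the continuum models. Going from the gas phase to a conductor-like polarizable continuum model of acetonitrile at B3LYP-D3(BJ)/def2-SVP, in electronic energy, raises the barrier, counted from the separated molecules, by 2.2 kcal/mol. Going from the gas phase to the SMD (solvation model based on density) continuum model of acetonitrile at B3LYP-D3(BJ)/def2-SVP, in electronic energy, raises the barrier, counted from the separated molecules, by 1.7 kcal/mol. Going from the gas phase to a conductor-like polarizable continuum model of toluene at B3LYP-D3(BJ)/def2-SVP, in electronic energy, raises the barrier, counted from the separated molecules, by 1.3 kcal/mol. Going from the gas phase to the SMD (solvation model based on density) continuum model of toluene at B3LYP-D3(BJ)/def2-SVP, in electronic energy, raises the barrier, counted from the separated molecules, by 1.3 kcal/mol.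

Where does the step lead? I start with a reaction energy of -9.9 kcal/mol in electronic energy between the minima at the two ends of the path at B3LYP-D3(BJ)/def2-SVP in the gas phase. I then note a reaction energy of -7.6 kcal/mol in electronic energy between the minima at the two ends of the path at ωB97M-V/def2-TZVP//B3LYP-D3(BJ)/def2-SVP in the gas phase. The calculation also has a reaction energy of -8.1 kcal/mol in electronic energy between the separate, relaxed molecules of the two sides at ωB97M-V/def2-TZVP//B3LYP-D3(BJ)/def2-SVP in the gas phase. The blind forecast of -6.0 kcal/mol for the reaction energy in electronic energy between the separate, relaxed molecules of the two sides at ωB97M-V/def2-TZVP//B3LYP-D3(BJ)/def2-SVP in the gas phase was 2.1 kcal/mol too high.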